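Take the drawing and look at what sits on the reacting atoms: `FC(F)(F)c1cccc(-[n:7]2[n:6][n:8][c:5](C(F)(F)F)[n:1]2)c1>>FC(F)(F)c1cccc([N-:7][N+:1]#[C:5]C(F)(F)F)c1.[N:6]#[N:8]`. The step drawn here, read from left to right, is a loss of dinitrogen from a 2-substituted tetrazole to a nitrile imine. Start on the left. The reactant is a ring of five atoms, four nitrogens and one carbon, with no formal charges. Which ring atoms carry a substituent? Two of them. N7 bears a phenyl ring, and that phenyl ring has a trifluoromethyl group meta to N7. C5 bears a second trifluoromethyl group. N6, N8 and N1 carry no substituent, and no reacting atom bears a hydrogen. Now go round the ring as drawn: N7 is bonded to N6, N6 to N8, N8 to C5, C5 to N1, and N1 to N7. Which bonds must break? Two: C5-N8 and N7-N6. Those two cuts take N6 and N8 out of the ring as one unit, and you find that unit on the right as dinitrogen, with N6-N8 drawn as a triple bond. Does any new bond form between separate atoms? None is drawn. The other product is an open chain, with N7 bonded to N1 and N1 to C5, and C5-N1 is drawn as a triple bond. Where do the formal charges sit? N7 carries the negative charge and N1 the positive one. C5 has two neighbours, N1 and the carbon of its trifluoromethyl group. Barriers are heights above the reactant at its lowest located minimum; one level serves throughout, B3LYP-D3(BJ)/def2-SVP, and the energies are electronic; nothing was optimised in a solvent model: the gas-phase geometries are kept, and the energy in such a model is computed on them as they are. From the gas phase to a conductor-like polarizable continuum model of toluene this step's barrier goes from 39.2 kcal/mol to 40.6 kcal/mol: the change of medium shifts the barrier by +1.4 kcal/mol. With 274 steps of this class counted, eight of ten shifts lie from +0.6 kcal/mol to +2.0 kcal/mol, around a median of +1.7 kcal/mol; this step, itself counted, lies within that span. With a further step of the class in view, its barrier in the gas phase plus 1.7 kcal/mol stands for the one in the conductor-like model of toluene; the margin on that is 1.1 kcal/mol, the farthest that the span runs from its median; that margin is on the change of medium alone; with 1.1 kcal/mol of margin on 1.7 kcal/mol, eight cases of ten share the sign of the shift, while its size runs from +0.6 kcal/mol to +2.0 kcal/mol. This step's barrier by the rule is 39.2 kcal/mol plus 1.7 kcal/mol, which is 40.9 kcal/mol; in the conductor-like model of toluene the calculation finds 40.6 kcal/mol, so that 0.3 kcal/mol lies between the two, inside the margin; with nothing added the gap would be 1.4 kcal/mol.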